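`c1ccc([C:5]#[N+:7][CH2-:3])cc1.Fc1ccccc1[C:2]#[CH:1]>>Fc1ccccc1[C:2]1=[CH:1][CH2:3][N:7]=[C:5]1c1ccccc1`

`c1ccc([C:5]#[N+:7][CH2-:3])cc1.Fc1c(F)c(F)c([C:2]#[CH:1])c(F)c1F>>Fc1c(F)c(F)c([C:2]2=[CH:1][CH2:3][N:7]=[C:5]2c2ccccc2)c(F)c1F`

As drawn, from left to right, either reaction is a 1,3-dipolar cycloaddition of a nitrile ylide to an alkyne.

One thing differs between the two drawings: the aryl group on C2, a 2-fluorophenyl group in the 2-fluorophenyl member and a pentafluorophenyl group in the pentafluorophenyl member. Note for later: that aryl ring is bonded straight to C2, an atom that gains a bond, so the changed group sits on a reacting atom. In the 2-fluorophenyl member the ring carries one fluorine, on the ring carbon next to the one attached to C2. In the pentafluorophenyl member all five free ring positions carry fluorine.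

The rest is shared. The nitrile ylide is the same molecule in both: a phenyl group on C5, C5 triple-bonded to N7, N7 with a formal positive charge, and N7 bonded to C3, the methylene end, with a formal negative charge. The alkyne is terminal: C2 is triple-bonded to C1, and C1 carries a hydrogen.

Two bonds form, C5-C2 and C3-C1. No bond breaks as drawn. C2-C1 drops to a double bond, and the carbon-nitrogen triple bond of the ylide is drawn as a double bond in the product. Each product is a five-membered ring of C2, C1, C3, N7 and C5, with the aryl group on C2, the phenyl group on C5, and C3 as the ring's methylene carbon. It carries no formal charges.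

A gap is called only where it is larger than 1.0 kcal/mol; for either member a barrier is the height above the separated molecules; the geometries come from B3LYP-D3(BJ)/def2-SVP for both levels; all barriers here are electronic energies in the gas phase. The 2-fluorophenyl member's barrier stands at 6.1 kcal/mol and the pentafluorophenyl member's at 3.2 kcal/mol at M06-2X/def2-TZVP, a gap of 2.9 kcal/mol with the pentafluorophenyl member as the lower. The barriers at ωB97M-V/def2-TZVP are 6.2 kcal/mol for the 2-fluorophenyl member and 4.1 kcal/mol for the pentafluorophenyl member, a gap of 2.1 kcal/mol with the pentafluorophenyl member as the lower. Going from M06-2X/def2-TZVP to ωB97M-V/def2-TZVP, the barrier of the 2-fluorophenyl member moves by +0.1 kcal/mol, that of the pentafluorophenyl member by +0.9 kcal/mol; the pentafluorophenyl member's barrier less the 2-fluorophenyl member's makes a gap of -2.9 kcal/mol before the change and of -2.1 kcal/mol after, a move of 0.8 kcal/mol. For the 173 pairs counted in this class, which 185 reactions make up, the median size of a barrier's move is 0.4 kcal/mol, that of a gap's move 0.2 kcal/mol; 0.3 kcal/mol or less holds for eight of ten gaps; the order that is called at M06-2X/def2-TZVP, in 101 pairs, stands at ωB97M-V/def2-TZVP in 97, is turned round in none and is too close to call in 4; this pair is one of those counted. Should a further pair of this class come up, take the gap at M06-2X/def2-TZVP as the estimate of the gap at ωB97M-V/def2-TZVP, usually to within 0.3 kcal/mol; the barriers themselves move at least twice as far: 0.4 kcal/mol in the median against 0.2 kcal/mol; these numbers are on the change of level alone, not on how true either level is. This pair's own move of the gap, 0.8 kcal/mol, lies beyond the 0.3 kcal/mol of eight in ten; the pair's order holds: the pentafluorophenyl member has the lower barrier at M06-2X/def2-TZVP and at ωB97M-V/def2-TZVP.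

How often such an estimate holds was counted on some computed cases of the class; for further cases it may hold less often.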